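`O=[C:7]=[CH:4]Br.CCC[CH:9]=[O:6]>>CCC[C@@H:9]1[C@@H:4](Br)[C:7](=O)[O:6]1`

`O=[C:7]=[CH:4]Br.FC(F)(F)c1cccc([CH:9]=[O:6])c1>>O=[C:7]1[C@H:4](Br)[C@@H:9](c2cccc(C(F)(F)F)c2)[O:6]1`

Each of the two reactions drawn here, read from left to right, is a [2+2] cycloaddition of a ketene with a carbonyl compound to a beta-lactone.

The single change: the group on C9 is a propyl group in the propyl member and a 3-(trifluoromethyl)phenyl group in the 3-(trifluoromethyl)phenyl member. Everything else in the drawings is shared. One partner in both members is bromoketene: C4 carries bromine and one hydrogen and is double-bonded to C7, and C7 is double-bonded to its own oxygen. The other partner is an aldehyde, with C9 double-bonded to O6 and carrying one hydrogen. In the propyl member this aldehyde is butanal, with a straight chain of three carbons on C9. In the 3-(trifluoromethyl)phenyl member C9 is attached to a benzene ring, and the ring carbon bonded to C9 and the ring carbon bearing the trifluoromethyl group are meta to each other.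

Two bonds form in both members: C4-C9 is one new bond and C7-O6 the other. C4-C7 drops to a single bond, and so does C9-O6. The varied group sits directly on C9, an atom that takes on a new bond.

Each product is a four-membered lactone ring. Its ring atoms run C4, C7, O6, C9, with bromine on C4, the varied group on C9 and the carbonyl oxygen on C7.

The two barriers have one kind of zero: the separated molecules; the numbers compared are electronic energies at B3LYP-D3(BJ)/def2-SVP; which barrier is the lower is said only for gaps over 1.0 kcal/mol; both media are asked on one set of geometries, optimised in the gas phase.

For the propyl member the barrier in the gas phase is 14.5 kcal/mol, for the 3-(trifluoromethyl)phenyl member it is 11.5 kcal/mol; the gap is 3.0 kcal/mol, and the lower barrier is the 3-(trifluoromethyl)phenyl member's.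

In a conductor-like polarizable continuum model of toluene, the propyl member has a barrier of 13.8 kcal/mol and the 3-(trifluoromethyl)phenyl member one of 10.3 kcal/mol; the 3-(trifluoromethyl)phenyl member's is the lower by 3.5 kcal/mol.

The propyl member's barrier moves by -0.7 kcal/mol from the gas phase to the conductor-like model of toluene, the 3-(trifluoromethyl)phenyl member's by -1.2 kcal/mol; the gap between the two, counted as the 3-(trifluoromethyl)phenyl member's barrier less the propyl member's, changes from -3.0 kcal/mol to -3.5 kcal/mol, by 0.5 kcal/mol.

For the 458 pairs counted in this class, which 356 reactions make up, a single barrier moves by a median of 0.5 kcal/mol, the gap of a pair by a median of 0.3 kcal/mol, signs left aside; eight of ten gaps keep within 0.7 kcal/mol; counted over the 335 pairs whose gap is called in the gas phase: the same order in the conductor-like model of toluene in 318, the other order in none, too close to call in 17; this pair is one of those counted.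

For a further pair of this class, the gap in the conductor-like model of toluene is usually found within 0.7 kcal/mol of the gap in the gas phase; a single barrier moves further, though by less than twice as much: 0.5 kcal/mol in the median against 0.3 kcal/mol; these numbers leave aside how near the continuum model comes to the truth.

The gap of this pair moves by 0.5 kcal/mol, which lies within the 0.7 kcal/mol of eight in ten; and the order stands: the lower barrier is the 3-(trifluoromethyl)phenyl member's in the gas phase and in the conductor-like model of toluene.

How often such an estimate holds was counted on some computed cases of the class; for further cases it may hold less often.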